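What can be read off before any number? The reaction as drawn is `[Cl:6][C:8][Cl:4].CC(C)(C(F)(F)F)[C:5]#[CH:9]>>CC(C)(C(F)(F)F)[C:5]1=[CH:9][C@@:8]1([Cl:6])[Cl:4]`. The carbene carbon C8 carries two chlorines, and it adds across the triple bond C5-C9, with C8-C9 and C8-C5 forming in the same step. The product `CC(C)([C:5]1=[CH:9][C:8]1([Cl:6])[Cl:4])C(F)(F)F` holds a three-membered ring. C9 carries one hydrogen and nothing else. C5 carries a quaternary carbon with two methyl groups. That quaternary carbon also carries the group that varies: a trifluoromethyl group in one member and a 2-methoxyphenyl ring in the other, `[CH:9]#[C:5]C(C)(C)c1ccccc1OC`. The varied group sits on neither reacting atom and next to neither, with the quaternary carbon between it and C5.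

What could a change that distant do to the barrier? The forecaster reasoned that the carbene would attack as an electrophile. It reasoned that the barrier should fall as the alkyne becomes richer in electrons. The forecaster thought that the quaternary carbon would block conjugation with the triple bond. Any effect would have to travel through the sigma framework or through space. The trifluoromethyl group was expected to pull electron density from the alkyne, and the 2-methoxyphenyl group was expected to be mildly donating or neutral. The forecaster concluded that the 2-methoxyphenyl member would have the lower barrier and put a figure on the gap.

For the energies, barriers are counted from the separated molecules; unless something else is named they are given in electronic energy, in the gas phase, at ωB97M-V/def2-TZVP//B3LYP-D3(BJ)/def2-SVP. The blind forecast that the 2-methoxyphenyl member would have the lower barrier holds: the barrier in electronic energy above the separated molecules at ωB97M-V/def2-TZVP//B3LYP-D3(BJ)/def2-SVP in the gas phase for the 2-methoxyphenyl member, 1.2 kcal/mol, is lower than that for the trifluoromethyl member, 3.1 kcal/mol. On the size of the difference, the blind forecast of 2.0 kcal/mol for the gap by which the 2-methoxyphenyl member would lie below the other, both barriers taken in electronic energy above the separated molecules at ωB97M-V/def2-TZVP//B3LYP-D3(BJ)/def2-SVP in the gas phase, came out 0.1 kcal/mol too large, which counts as a hit. Put as one difference between the members, the barrier in electronic energy above the separated molecules at ωB97M-V/def2-TZVP//B3LYP-D3(BJ)/def2-SVP in the gas phase of the 2-methoxyphenyl member lies 1.9 kcal/mol below that of the trifluoromethyl member.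

An energy alone leaves the structure at the top of the path unexamined. What has to be known is how far the new bonds have come and where charge sits. In what comes next, by bond order is meant the Wiberg bond order in the IAO basis, by charge the IAO charge, at B3LYP-D3(BJ)/def2-SVP. At what stage of the path does the saddle point fall? The transition state is early in both members. Then the two new bonds at C8: C8-C5 and C8-C9 are about equally far along at the transition state of the 2-methoxyphenyl member. And the pair as a whole? The two members are about the same in the mean share of their change in bond order that the two forming bonds have made, the charge on C8 and the synchronicity, all at the transition state.

The alkyne carbons remain to be checked. The charge on C9 at the transition state of the 2-methoxyphenyl member, -0.20 e, is more negative than that at the transition state of the trifluoromethyl member, -0.17 e. The other alkyne carbon gives a second pair: the trifluoromethyl member shows 0.03 e on C5 at the transition state of the trifluoromethyl member, the 2-methoxyphenyl member 0.05 e on C5 at the transition state of the 2-methoxyphenyl member.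

Where does the step end? The reaction energy in electronic energy between the separate, relaxed molecules of the two sides at ωB97M-V/def2-TZVP//B3LYP-D3(BJ)/def2-SVP in the gas phase for the 2-methoxyphenyl member, -70.4 kcal/mol, is lower than that for the trifluoromethyl member, -68.4 kcal/mol.

Last, does the ordering of the barriers depend on the method behind the energies? The barrier in electronic energy above the separated molecules at B3LYP-D3(BJ)/def2-SVP in the gas phase for the trifluoromethyl member, -1.9 kcal/mol, is higher than that for the 2-methoxyphenyl member, -3.7 kcal/mol.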